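The forecaster could see the structures and the bonds that change, and it could see nothing of the calculation. The step as drawn is `C[N+:2](=[CH2:9])[CH2-:5].COC(=O)C[C:4](C)=[CH2:8]>>COC(=O)C[C@:4]1(C)[CH2:5][N:2](C)[CH2:9][CH2:8]1`. The step drawn here, read from left to right, is a 1,3-dipolar cycloaddition of an azomethine ylide to an alkene. Partner A is `[CH2:9]=[N+:2]([CH2-:5])C`, which bears N2, C5 and C9, and partner B is `[CH2:8]=[C:4](C)CC(=O)OC`, which bears C4 and C8.

Reading the drawing, N2 carries the positive charge and a methyl group. C5 is drawn with the negative charge, and C9 is drawn double-bonded to N2. In partner B the double bond joins C4 and C8. C4 also bears a methyl group and a methylene that leads to the ester group, and C8 is a bare end methylene. Two new bonds form, C9-C8 and C5-C4, and a ring of five atoms closes with N2 in it. C9-N2 drops to a single bond, and C8-C4 drops to a single bond.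

The forecaster reasoned that partner A would be a very reactive dipole because neither end carried a stabilizing group. It judged the alkene to be an ordinary one because the ester group stood one methylene away and was not conjugated with the double bond. The forecaster reasoned that the reactive dipole and the plain alkene would between them set the barrier above the complex. It expected the two new bonds to be unequal. The forecaster reasoned that C5 would have a harder approach to C4 because that carbon bore two carbon groups besides the alkene. It expected C8 to be the easier end to reach because it was a bare methylene. The forecaster concluded that C9-C8 should be the shorter of the two at the transition state. It also expected an early transition state because the dipole was so reactive and the ring closure should be strongly exothermic.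

Now to the calculation. Unless something else is named, barriers are counted from the complex of the two partners and given in electronic energy, in the gas phase, at ωB97M-V/def2-TZVP//B3LYP-D3(BJ)/def2-SVP. For this pair the calculation gives a barrier that comes to 5.0 kcal/mol above the complex of the two partners, in electronic energy at ωB97M-V/def2-TZVP//B3LYP-D3(BJ)/def2-SVP in the gas phase. The blind forecast of 12.0 kcal/mol for the barrier in electronic energy above the complex of the two partners at ωB97M-V/def2-TZVP//B3LYP-D3(BJ)/def2-SVP in the gas phase proved 7.0 kcal/mol too high. Across the whole step the computed result is a -64.8 kcal/mol reaction energy between the minima at the two ends of the path, in electronic energy at ωB97M-V/def2-TZVP//B3LYP-D3(BJ)/def2-SVP in the gas phase.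

What does the climb pay for? The step spends 5.0 kcal/mol of electronic energy to distort partner A into its transition-state shape at B3LYP-D3(BJ)/def2-SVP in the gas phase. It also spends 5.3 kcal/mol of electronic energy to distort partner B into its transition-state shape at B3LYP-D3(BJ)/def2-SVP in the gas phase. Against that cost stands an electronic interaction energy of -12.9 kcal/mol between the two distorted partners at the transition state at B3LYP-D3(BJ)/def2-SVP in the gas phase. On the orbitals, the gap from the HOMO of partner A to the LUMO of partner B at B3LYP-D3(BJ)/def2-SVP, 4.1 eV, is smaller than the gap from the HOMO of partner B to the LUMO of partner A at B3LYP-D3(BJ)/def2-SVP, 6.8 eV.

Next comes the geometry of the saddle point. The optimised structure has C9-C8 at 2.50 Å at the transition state. The forecast of 2.20 Å for C9-C8 proved 0.30 Å too short. At the other end of the dipole the calculation has C5-C4 at 2.51 Å. The forecast of 2.50 Å for C5-C4 proved 0.01 Å too short, which counts as a hit. For scale, the closed ring carries C9-C8 at 1.54 Å at the product end of the path and C5-C4 at 1.58 Å.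

How far have the bonds come at that point? Charges are IAO charges and bond orders are Wiberg bond orders in the IAO basis, at B3LYP-D3(BJ)/def2-SVP. The bonds being made show C9-C8 with a bond order of 0.25 at the transition state and C5-C4 with a bond order of 0.22. Partner A's two bonds to N2 carry C9-N2 with a bond order of 1.34 and N2-C5 with a bond order of 1.34. Partner B's double bond carries C8-C4 with a bond order of 1.65. Along the path the bonds change in one stage. On average the two forming bonds stand at 22% of their change in bond order at the transition state. The blind forecast that the transition state would be early holds: the transition state is early.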